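The question is which bonds change in `COC(=O)c1cccc([C:8]#[N+:3][S-:4])c1.CO[CH:6]=[CH2:9]>>COC(=O)c1cccc([C:8]2=[N:3][S:4][CH2:9][C@@H:6]2OC)c1` and how high the barrier of this step is.

On one side stands `COC(=O)c1cccc([C:8]#[N+:3][S-:4])c1`. Its carbon C8 carries a benzene ring, and that ring carries a methyl ester group meta to C8. C8 is triply bonded to N3, N3 is singly bonded to the terminal S4, and the drawing puts a formal plus on N3 and a formal minus on S4. The chain C8, N3, S4 thus has three atoms, with a carbon at one end and a sulfur at the other.

On the other side stands `CO[CH:6]=[CH2:9]`. Its C6 carries a methoxy group and one hydrogen and is doubly bonded to C9, a methylene end with no substituent.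

The product is `COC(=O)c1cccc([C:8]2=[N:3][S:4][CH2:9][C@@H:6]2OC)c1`. Reading it against the two partners gives the pairing of the ends: the carbon with the aryl group meets the carbon with the methoxy group, and sulfur meets the methylene end. C8-C6 forms and S4-C9 forms, and these two new bonds close the ring. The drawn product holds a five-membered ring of C8, N3, S4, C9 and C6. C8 and N3 are joined there by a double bond, C6 and C9 by a single bond, and N3 and S4 are neutral as drawn. The aryl group with its ester stays on C8, and the methoxy group stays on C6, which is a stereocentre in the drawn product.

Energies are electronic, at B3LYP-D3(BJ)/def2-SVP; the barrier is counted from the complex of the two partners; each number in a solvent rests on single points at the gas-phase geometries and is set against the gas phase; 0.5 kcal/mol or less counts as about the same. For this ring closure the calculation finds a barrier of 16.5 kcal/mol in the gas phase. In the conductor-like model acetonitrile raises the barrier by 1.0 kcal/mol and toluene raises it by 0.5 kcal/mol: the second counts as about the same as in the gas phase. In SMD acetonitrile raises the barrier by 1.1 kcal/mol and toluene raises it by 0.7 kcal/mol. Which of the two continuum models is used, the conductor-like one or SMD, moves the barrier by no more than 0.5 kcal/mol for either solvent. Charges are IAO charges. The labelled atoms are, as drawn, C8, N3 and S4 of the three-atom chain and C6 and C9 of the vinyl group; at them C8-C6 forms, S4-C9 forms, C8-N3 drops to a double bond and C6-C9 drops to a single bond. The labelled atoms bear about as much charge, whatever its sign, at the transition state as at the reactant end of the path. Of every 100 steps computed alike whose labelled atoms bear about as much charge, signs aside, at the transition state, acetonitrile in the conductor-like model lowers the barrier in 46, leaves it about the same in 36 and raises it in 18: this step is one of the 18 with the higher barrier; in SMD acetonitrile raises this step's barrier.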